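Step as drawn, for later: `C[N@+:1](c1ccc(C#N)cc1)([CH2:8][C:3]#[CH:7])[O-:2]>>C[N:1](c1ccc(C#N)cc1)[O:2][CH:7]=[C:3]=[CH2:8]`. On the left, N1 carries four different groups: a methyl group, a para-cyanophenyl ring, the oxygen O2 and the propargyl arm through C8. The drawing marks N1 as a stereocentre.

The step drawn here, read from left to right, is a [2,3] shift of propargylamine N-oxides to O-allenyl hydroxylamines.

N1 bears a formal plus charge and O2 a formal minus charge. Next to N1 stands the methylene carbon C8, which is joined to the alkyne: C3 is the internal alkyne carbon, and C7 is the terminal one, with a single hydrogen.

On the right there are no formal charges. N1 has three partners: the methyl group, the aryl ring and O2, and the drawing has no stereocentre mark there. The new bond is C7-O2, with O2 now the link between N1 and C7. C8-N1 is gone, and C8 is a terminal methylene carbon with two hydrogens. C3-C8, single on the left, is double on the right. C7-C3, triple on the left, is also double on the right. The three carbons now make up an allene with C3 as its middle carbon, and C7 carries O2 and one hydrogen.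

The energies are electronic, in the gas phase; both levels are run on one set of geometries, from B3LYP-D3(BJ)/def2-SVP; by reaction energy is meant the difference between the reactant and the product, each at its lowest located minimum. From B3LYP-D3(BJ)/def2-SVP to B3LYP-D3(BJ)/def2-TZVP this step's reaction energy goes from -28.1 kcal/mol to -23.2 kcal/mol: the reaction energy shifts by +4.9 kcal/mol. Among the 36 steps counted for this class, the median shift is +4.8 kcal/mol and eight of ten fall between +4.1 kcal/mol and +6.2 kcal/mol; among those counted, this step lies inside that span. For a further step in this class, add 4.8 kcal/mol to its reaction energy at B3LYP-D3(BJ)/def2-SVP to estimate the one at B3LYP-D3(BJ)/def2-TZVP, allowing 1.4 kcal/mol, that span's farthest reach from its median; that margin is on the change of level alone. This step by the rule: -28.1 kcal/mol plus 4.8 kcal/mol comes to -23.3 kcal/mol; the value computed at B3LYP-D3(BJ)/def2-TZVP is -23.2 kcal/mol; the difference, 0.1 kcal/mol, is inside the margin; if the 4.8 kcal/mol is left out, the gap comes to 4.9 kcal/mol. On the same geometries the more reliable ωB97M-V/def2-TZVP gives this step a reaction energy of -20.4 kcal/mol.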